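`c1cc(C[C:2](Cc2ccoc2)=[O+:1][O-:6])co1.[OH2:8]`

Three bonds have to be made or broken: C2-O8 forms, O6-H8 forms and O8-H8 breaks. C2-O1 drops to a single bond in the same step. None of this is to be taken on trust, and the place to start is the drawing itself: `c1cc(C[C:2](Cc2ccoc2)=[O+:1][O-:6])co1.[OH2:8]>>c1cc(C[C:2](Cc2ccoc2)([O:1][OH:6])[OH:8])co1`. The step drawn here, read from left to right, is a gas-phase addition of the O-H bond of a single water or alcohol molecule across a carbonyl oxide.

On the left stand two molecules, the carbonyl oxide and water. The two side arms of the carbonyl oxide are alike: each is a methylene group carrying a five-membered ring with one oxygen atom in it. Both methylene groups stand on C2. C2 is double-bonded to O1, O1 carries a formal positive charge, and O6, bonded to O1, carries a formal negative charge. In the water, O8 holds H8. On the right, C2 bears both O1 and O8, and O6 holds the former H8. No bond of either ring changes in the drawing.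

Numbers are needed from here on, and their terms come with them. Barriers are counted from the complex of the two partners; unless something else is named they are given in electronic energy, in the gas phase, at B3LYP-D3(BJ)/def2-SVP. The bond orders are of Wiberg's kind, in the IAO basis and the charges are IAO charges.

Look at O8 and H8. How far does O8 stand from C2, and H8 from O6, on the way up? 26% into the stretch of the path in which the bonds change, the electronic energy at B3LYP-D3(BJ)/def2-SVP in the gas phase stands at 6.7 kcal/mol above the complex of the two partners; C2-O8 is 2.10 Å long (bond order 0.24), O6-H8 is 1.59 Å long (0.20), O8-H8 is 1.03 Å long (0.68).

The saddle point is the next thing to pin down. Where does the transition state lie? The transition state lies at 37% of the stretch of the path in which the bonds change. How high does it stand? The calculation arrives at a barrier of 7.5 kcal/mol in electronic energy above the complex of the two partners at B3LYP-D3(BJ)/def2-SVP in the gas phase. A second calculation gives a barrier of 9.3 kcal/mol in electronic energy above the complex of the two partners at ωB97M-V/def2-TZVP//B3LYP-D3(BJ)/def2-SVP in the gas phase. How far have the bonds gone by then, measured in bond order? The three forming and breaking bonds have made 29% of their change in bond order at the transition state, on average: by that measure (under 40% early, over 60% late) it is early; where it lies on the way, in per cent of the stretch, is another measure.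

Now H8 itself. It has to leave O8 and reach O6. Does O8-H8 give way and O6-H8 form only then, or do the two go as a pair? Along the path O6-H8 and O8-H8 change together. And at the transition state, does either of these two bonds stand further on? O6-H8 and O8-H8 are about equally far along at the transition state. The path runs in one stage.

Then check O8 once more. Does it still hold on to H8, and how firmly is it bound to C2? 97% into the stretch of the path in which the bonds change, the electronic energy at B3LYP-D3(BJ)/def2-SVP in the gas phase stands at 26.6 kcal/mol below the complex of the two partners; C2-O8 is 1.46 Å long (bond order 0.93), O6-H8 is 0.98 Å long (0.79), O8-H8 is 1.83 Å long (0.08). At 97% of that stretch the path is not yet at its end: the energy there lies 4.3 kcal/mol above the minimum at the product end of the path. The calculation finds a reaction energy in electronic energy between the minima at the two ends of the path at B3LYP-D3(BJ)/def2-SVP in the gas phase that comes to -30.9 kcal/mol.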